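How high is the barrier of the step `C[C:8](N)=[O:1].C/[N:6]=[CH:4]\N>>C[N:6]1[C:8](C)(N)[O:1][CH:4]1N`, and what margin belongs on a further step of its class? The bonds change in a ring of four atoms at the saddle point: N6, C8, O1 and C4. In this step, as in every member of its class, a carbon-nitrogen bond forms, a carbon-oxygen bond forms, a carbon-nitrogen double bond becomes a single bond and a carbon-oxygen double bond becomes a single bond; the members are steps that start from two molecules, all from a public data set and recomputed here. The class takes in which changing bonds share an atom and leaves out all else in a structure; in size the members go up to 9 non-hydrogen atoms. Acetamide is one partner: C8 carries a methyl group and an amino group and is double-bonded to O1. The other partner is a formamidine: N6 carries a methyl group and is double-bonded to C4, which carries one hydrogen and another amino group. Two bonds form between the molecules. N6-C8 forms between the doubly bonded nitrogen of the formamidine and the carbonyl carbon of acetamide, and C4-O1 forms between the doubly bonded carbon of the formamidine and the carbonyl oxygen. C8-O1 drops to a single bond, and C4-N6 drops to a single bond. The product carries a new ring closed by N6-C8 and C4-O1. In it C8 bears the methyl group, the amino group, O1 and N6; C4 bears the hydrogen, the amino group, O1 and N6; O1 is bound to C8 and C4; N6 bears the methyl group, C8 and C4. B3LYP-D3(BJ)/def2-SVP for energies, geometries and harmonic frequencies alike, ideal gases at 298.15 K and 1 atm each; in this class two molecules meet at the saddle point, and barriers count from the separated molecules. The Gibbs free energy of activation is the electronic barrier plus the changes in zero-point energy and thermal enthalpy, plus the entropy term, which is minus the temperature times the change in entropy. This step has an electronic barrier of 36.2 kcal/mol; in free energy it stands at 52.1 kcal/mol: a correction of +15.9 kcal/mol. Taken alone the entropy term amounts to +15.0 kcal/mol; joining two freely moving molecules into one unit at the saddle point trades translation and rotation for vibration. The class is counted over 46 steps: their median correction is +14.1 kcal/mol, and four in five of them fall between +12.8 kcal/mol and +15.1 kcal/mol; the step told here lies over that range. For a further step of the class: its electronic barrier plus 14.1 kcal/mol, margin 1.3 kcal/mol: enough in at least four of five counted steps. Here: 50.3 kcal/mol by the sum, 52.1 kcal/mol by the calculation: 1.8 kcal/mol apart, outside the margin.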